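What could the forecaster see, and what not? It had the drawn structures, the two bonds that change, the method and the medium. It had no number of the calculation.

What do the structures show? The reactant `C=C1C(N)=[CH:5][N@H+:3]1[O-:9]` is a four-membered ring. Its nitrogen N3 carries a hydrogen and a formal positive charge, and outside the ring it holds the oxygen O9, which carries a formal negative charge. C5 is a ring neighbour of N3 and is doubly bonded to the carbon that bears the amino group. The product `C=C1C(N)=[CH:5][O:9][NH:3]1` is a five-membered ring in which O9 stands between N3 and C5, and no formal charge is drawn. Between the two pictures N3-C5 breaks and C5-O9 forms. N3, C5 and O9 make a ring of three atoms at the saddle point.

What height did the forecaster reason toward? The forecaster pictured a shift of C5 from nitrogen to oxygen. It reasoned that the amino group would push electron density toward C5 through the double bond, and that this should steady the positive charge expected on C5 while it changes partners. The forecaster thought the oxide oxygen would attack C5 readily. It reasoned that the small ring would weaken N3-C5 from the beginning. The forecaster concluded that the climb should be easier than that of an unassisted shift of this kind.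

What geometry did it picture? The forecaster expected N3-C5 to be clearly stretched at the transition state. It expected C5-O9 to be still long there, since it thought the triangle could not bring these atoms close until the old bond had largely gone. The forecaster judged both distances to lie about in the middle between their values on the two sides, and it concluded that the transition state would be central although the product should be much the more stable side.

What does the saddle point look like? The calculation gives 1.63 Å for N3-C5 and 1.52 Å for C5-O9 at the transition state.

How far has each bond changed there? A word on the measures: the bond orders are of Wiberg's kind, in the IAO basis and the charges are IAO charges, at B3LYP-D3(BJ)/def2-SVP on the data set's geometries. The calculation gives a bond order of 0.61 for N3-C5 at the transition state and a bond order of 0.74 for C5-O9. On the shares of change: N3-C5 has made 34% of its change in bond order, and C5-O9 has made 68% of its change in bond order. On the two bonds side by side: at the transition state, C5-O9 is further along than N3-C5. On average the two forming and breaking bonds stand at 51% of their change in bond order at the transition state.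

Where does the charge sit in the triangle? The calculation gives -0.07 e on N3, 0.16 e on C5 and -0.36 e on O9.

How are the energies counted? The convention is this: unless something else is named, an energy here is an electronic energy at B3LYP-D3/TZVP in the gas phase, and a barrier is counted from the reactant as the data set optimised it on its own. The saddle point and the energies, at B3LYP-D3/TZVP, come from the RGD1 data set, which assigned the saddle point to this reaction with a trained classifier and reports no path followed from it at a DFT level; ours, on the data set's geometries, are the bond orders and charges, at B3LYP-D3(BJ)/def2-SVP. The data set lists this step in the opposite direction: the side told here as the reactant is the one that it lists as the product, and the barrier told here is counted from the data set's own energies of the saddle point and of that side.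

How high is the climb? The calculation gives a barrier of 46.1 kcal/mol in electronic energy at B3LYP-D3/TZVP in the gas phase (above the reactant as the data set optimised it on its own).

What does the step give back? The calculation gives a reaction energy of -42.6 kcal/mol in electronic energy at B3LYP-D3/TZVP in the gas phase (between the molecules of the two sides, each as the data set optimised it on its own). For the back reaction it gives a reverse barrier of 88.6 kcal/mol in electronic energy at B3LYP-D3/TZVP in the gas phase (above the product as the data set optimised it on its own).

What became of the forecast, item by item? On the barrier: the blind forecast of 18.0 kcal/mol for the barrier in electronic energy at B3LYP-D3/TZVP in the gas phase (above the reactant as the data set optimised it on its own) lies 28.1 kcal/mol under the calculated value. On the breaking bond: the blind forecast of 1.90 Å for N3-C5 at the transition state is 0.27 Å longer than the calculated value. On the forming bond: the forecast of 2.05 Å for C5-O9 is 0.53 Å longer than the calculated value. On the position of the transition state: the blind forecast that the transition state would be central holds: this is a central transition state.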